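At the reactant end of the path, before any bond has started to change, two molecules are present, and the reaction as drawn is `CC(=O)[C:7]([C:2](C)=[O:6])=[C:10]=[O:3].CO[C:8]#[CH:5]>>CO[c:8]1[c:10](=[O:3])[c:7](C(C)=O)[c:2](C)[o:6][cH:5]1`.

The step drawn here, read from left to right, is a [4+2] cycloaddition of an alpha-oxoketene with an alkyne to a 4H-pyran-4-one.

What does the ketene bring to the step? The ketene is `CC(=O)[C:7]([C:2](C)=[O:6])=[C:10]=[O:3]`. Its carbon C7 is double-bonded to C10, and C10 is double-bonded to O3. C7 also carries two acetyl groups. One of them bears no labels; the other has C2 as its carbonyl carbon, with a methyl group on C2 and O6 as its oxygen. The four atoms O6, C2, C7 and C10 form an unbroken chain.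

What does the alkyne bring? The alkyne is `CO[C:8]#[CH:5]`. Its two carbons, C8 and C5, are joined by a triple bond. C8 carries a methoxy group through the oxygen of that group, and C5 carries one hydrogen.

Which new bonds join the two molecules? Two bonds form. O6-C5 links the acetyl oxygen to the hydrogen-bearing end of the alkyne, and C10-C8 links the ketene carbon to the methoxy-bearing end. Neither molecule loses an atom, and no bond breaks outright.

What happens to the bonds already there? O6-C2 drops to a single bond, and C7-C10 drops to a single bond. C2-C7 rises to a double bond. C5-C8 drops from a triple to a double bond. C10-O3 is drawn as a double bond on both sides of the arrow.

What stands at the end of the path? The product is `CO[c:8]1[c:10](=[O:3])[c:7](C(C)=O)[c:2](C)[o:6][cH:5]1`, a single molecule with a six-membered ring. Going round the ring, the atoms are O6, C5, C8, C10, C7 and C2, and then O6 again.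

Which groups sit on that ring? C5 keeps its hydrogen and C8 its methoxy group. C10 carries O3 as a carbonyl oxygen. C7 keeps the unlabelled acetyl group, which stands next to C10 and C2, and C2 keeps its methyl group, next to O6.

How far a bond has come means the share that it has made of its change in Wiberg bond order between the path's two ends; energies are electronic, at B3LYP-D3(BJ)/def2-SVP, in the gas phase, counted from the complex of the two partners. 25.2 kcal/mol is the barrier, -56.7 kcal/mol the reaction energy. The saddle point in numbers: O6-C5 2.19 Å (bond order 0.20) and C10-C8 2.03 Å (bond order 0.35).

There the two forming bonds have come 27% of their way on the mean; in its class, 286 steps computed alike, the median is 24% and eight of ten lie between 15% and 27%: this step lies at the upper edge of that span, within a point of its end. Halved at the median of their reaction energies, -58.4 kcal/mol, these steps show a median of 23% at the saddle points of the more downhill half and of 25% in the other half: in this class the bonds have come less far at the saddle points of the more downhill steps; this step is of the less downhill half. Taken class by class, 159 classes computed alike: the classes' saddle points lie at a median of 26% in the third with the most downhill median reaction energies (-108.0 kcal/mol to -34.6 kcal/mol), 39% in the middle third, 51% in the third at the uphill end (-9.5 kcal/mol to +38.3 kcal/mol); this step's class, at -58.4 kcal/mol, belongs to the first third; for related steps textbooks know this direction, the more downhill the earlier the saddle point, as the Hammond postulate.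

Of every 100 steps of this step's class 0 have the bond in O6-C5's place further along at the saddle point, 66 the one in C10-C8's place, and in 34 the two are level or no call can be made; in this step C10-C8 is the further along. Within 9 points of the median of this step's class: there lie eight of ten or more of its steps, and so much a next step of the class has to allow for; less far the more downhill that next step is.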